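Start from what is drawn: `Fc1ccc([C:9]#[N+:1][CH2-:8])cc1.CC[C:6]#[CH:3]>>CC[C:6]1=[CH:3][C:9](c2ccc(F)cc2)=[N:1][CH2:8]1`. On the left, C9 carries a benzene ring with fluorine para to it and is triply bonded to N1, which bears a formal positive charge. N1 is bonded to C8, a methylene end with a formal negative charge. In the other molecule, C3 is the terminal alkyne carbon, with its hydrogen, and C6 carries an ethyl group. On the right, C9-C3 forms and C8-C6 forms, while C9 keeps its ring and C6 its ethyl group. The drawn product holds a ring of five atoms.

The step drawn here, read from left to right, is a 1,3-dipolar cycloaddition of a nitrile ylide to an alkyne.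

Before any barrier is quoted, what has to be known? Which kind of energy is meant, counted from which zero, and at which level? How far does the figure move when one of these choices changes?

For a starting number, here the level is ωB97M-V/def2-TZVP//B3LYP-D3(BJ)/def2-SVP in the gas phase, energies are told in electronic energy and a barrier is measured from the separated molecules, save where something else is named. The saddle point of this step carries a 9.9 kcal/mol barrier in electronic energy above the separated molecules at ωB97M-V/def2-TZVP//B3LYP-D3(BJ)/def2-SVP in the gas phase.

Bare electronic energy leaves the vibrations out. What happens once they count? With zero-point energy included, the same saddle point has a 10.5 kcal/mol barrier in electronic energy with zero-point energy above the separated molecules at ωB97M-V/def2-TZVP//B3LYP-D3(BJ)/def2-SVP in the gas phase. Enthalpy is the next kind to ask about, and it comes to a 10.4 kcal/mol barrier in enthalpy above the separated molecules at ωB97M-V/def2-TZVP//B3LYP-D3(BJ)/def2-SVP in the gas phase. What of free energy? Taken harmonically, it yields a 21.3 kcal/mol barrier in free energy (harmonic, 1 atm) above the separated molecules at ωB97M-V/def2-TZVP//B3LYP-D3(BJ)/def2-SVP in the gas phase.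

What, though, becomes of the soft vibrations? The treatment of low modes after Grimme places each vibration's entropy between that of a harmonic oscillator and that of a free rotor, closer to the rotor the softer the vibration, while zero-point energy and enthalpy stay harmonic. This treatment brings a 22.8 kcal/mol barrier in free energy (low modes after Grimme, 1 atm) above the separated molecules at ωB97M-V/def2-TZVP//B3LYP-D3(BJ)/def2-SVP in the gas phase.

The standard state remains open. Changing it while the vibrations stay harmonic gives a 19.4 kcal/mol barrier in free energy (harmonic, 1 M) above the separated molecules at ωB97M-V/def2-TZVP//B3LYP-D3(BJ)/def2-SVP in the gas phase. Applying the low modes after Grimme with that same standard state brings a 20.9 kcal/mol barrier in free energy (low modes after Grimme, 1 M) above the separated molecules at ωB97M-V/def2-TZVP//B3LYP-D3(BJ)/def2-SVP in the gas phase.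

One test remains: what happens to the electronic barrier when other levels are applied to the same geometries? One set of structures, the saddle point and the minima on both sides as optimised at B3LYP-D3(BJ)/def2-SVP, gives a barrier in electronic energy above the separated molecules in the gas phase of 7.1 kcal/mol at B3LYP-D3(BJ)/def2-SVP, 10.3 kcal/mol at ωB97X-D/6-311+G(d,p), 9.4 kcal/mol at ωB97X-D/def2-SVP, 10.9 kcal/mol at ωB97X-D/def2-TZVP and 9.9 kcal/mol at ωB97M-V/def2-TZVP.

How large is each move, set against the level of the geometries? Level by level, in electronic energy in the gas phase, the change from B3LYP-D3(BJ)/def2-SVP to ωB97X-D/def2-SVP//B3LYP-D3(BJ)/def2-SVP raises the barrier, counted from the separated molecules, by 2.3 kcal/mol. Likewise, in electronic energy in the gas phase, the change from B3LYP-D3(BJ)/def2-SVP to ωB97X-D/6-311+G(d,p)//B3LYP-D3(BJ)/def2-SVP raises the barrier, counted from the separated molecules, by 3.2 kcal/mol. Then in electronic energy in the gas phase, the change from B3LYP-D3(BJ)/def2-SVP to ωB97X-D/def2-TZVP//B3LYP-D3(BJ)/def2-SVP raises the barrier, counted from the separated molecules, by 3.8 kcal/mol.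

Where does the step lead?

The step has a reaction energy of -93.0 kcal/mol in electronic energy between the minima at the two ends of the path at ωB97M-V/def2-TZVP//B3LYP-D3(BJ)/def2-SVP in the gas phase.

The same step shows a reaction energy of -89.3 kcal/mol in electronic energy between the minima at the two ends of the path at B3LYP-D3(BJ)/def2-SVP in the gas phase.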